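A: `c1c[cH:11][c:3]([NH2:10])[o:12]1>>C1=C[C@@H:11]([NH2:10])[C-:3]=[O+:12]1` is the first reaction and `c1c[cH:4][nH:1][n:8]1>>C1=[N:8][NH2+:1][C-:4]=C1` is the second reaction.
B: Start with the amino group on C3.
A: What goes in is `c1c[cH:11][c:3]([NH2:10])[o:12]1`, a furan with an amino group beside the ring oxygen. The ring has five members, four carbons and one oxygen. The amino nitrogen N10 hangs on C3, and C3 has O12 on one side and C11 on the other. C11 carries one hydrogen, and N10 carries two.
B: Name the bonds that N10 gives up and takes on.
A: N10-C3 breaks and N10-C11 forms. The amino group moves over by one ring position and keeps both of its hydrogens.
B: The ring bonds at C3 are drawn differently on the right-hand side.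
A: C3-C11 drops to a single bond, and C3-O12 rises to a double bond. In the product `C1=C[C@@H:11]([NH2:10])[C-:3]=[O+:12]1` C11 has four single bonds: to N10, to its hydrogen, to C3 and to the next ring carbon. C3 is left with two neighbours and a formal negative charge, and O12 bears a formal positive charge.
B: Say which named atoms close up at the saddle point.
A: N10, C3 and C11 form a ring of three there, and O12, the fourth labelled atom, stands outside it. The level is ωB97M-V/def2-TZVP on geometries from B3LYP-D3(BJ)/def2-SVP in the gas phase throughout; each barrier is counted from the minimum at the reactant end of the path. Temperature 298.15 K; zero-point and thermal terms from a frequency calculation at B3LYP-D3(BJ)/def2-SVP. For the first reaction, in kcal/mol: 83.7 in electronic energy, 81.9 with zero-point energy, 81.5 as an enthalpy, 82.3 as a free energy (harmonic, 1 atm), 82.3 as a free energy (low modes after Grimme, 1 M).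
B: Now the ring that holds N1 and N8.
A: What goes in is `c1c[cH:4][nH:1][n:8]1`, pyrazole. Its ring has five members, three carbons and two nitrogens side by side. N1 bears a hydrogen, N8 bears none, and C4 is the carbon bonded to N1. C4 carries H4.
B: H4 is the atom that moves.
A: C4-H4 breaks and N1-H4 forms. The hydrogen goes from the carbon to the nitrogen beside it, and every ring atom keeps its ring neighbours. In the product `C1=[N:8][NH2+:1][C-:4]=C1` N1 holds two hydrogens and a formal positive charge, while C4 has two ring neighbours, a formal negative charge and no hydrogen.
B: Give the ring at the saddle point for H4 too.
A: N1, C4 and H4 form a ring of three, and N8 stands outside it. The barrier of the second reaction, kind by kind, in kcal/mol: 87.7 (electronic energy), 84.1 (with zero-point energy), 84.1 (enthalpy), 84.1 (free energy, harmonic, 1 atm), 84.1 (free energy, low modes after Grimme, 1 M).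
B: The amino group and the moving hydrogen each stay within one molecule.
A: From 1 atm to 1 M neither free-energy barrier moves: in each reaction one species becomes one saddle point. Apart from the standard state, the last step moves the first reaction's barrier by 0.0 and the second's by 0.0 kcal/mol: the low modes' treatment after Grimme.
B: Set the amino group's shift beside the hydrogen's shift, drawing against drawing.
A: Alike are the frames. Each molecule is a five-membered ring with three ring carbons that bear hydrogen. Each moves one substituent from a ring atom to the ring atom beside it, and each keeps its ring closed. Each ends with a formal negative charge on a ring carbon that has two neighbours, and a formal positive charge on the heteroatom beside that carbon. The drawings part in what travels and where it lands. In the first reaction the traveller is a nitrogen with two hydrogens on it, it goes from carbon C3 to carbon C11, and the positive charge sits on O12, an atom that the amino group does not touch. In the second reaction the traveller is the lone atom H4, it goes from carbon C4 to nitrogen N1, and the positive charge sits on N1 itself, the atom where it lands. C11 is drawn as a stereocentre in the product of the first reaction; the second reaction's product has none. Read off the named atoms, in the second reaction a hydrogen is among the atoms whose bonds form or break, in the first reaction none is; both start from one molecule and end as one.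
B: Put the amino shift and the hydrogen shift on one scale.
A: With the amino shift set against the hydrogen shift, the second reaction's barrier is the higher in both: by 4.0 kcal/mol in electronic energy and by 1.8 kcal/mol in free energy (low modes after Grimme, 1 M), a gap narrower by 2.2 kcal/mol. For the migrating hydrogen and the migrating amino group, adding zero-point energy moves the second reaction's barrier by -3.6 and the first reaction's by -1.8 kcal/mol: the second reaction's step is the lower by 1.8 kcal/mol.
B: Count the bonds to hydrogen in both rings.
A: Counting off the drawings, `Nc1ccco1` has three carbon-hydrogen and two nitrogen-hydrogen bonds, `c1c[n:8][nH:1][cH:4]1` has three and one, and the first reaction has five modes above 2,500 cm-1 in the reactant and five at the saddle point; the second has four and three; in both the first count equals the number of bonds to hydrogen atoms. With C4-H4 the one bond to hydrogen that breaks, of the two zero-point steps the modes above 2,500 cm-1 give -0.4 in the first reaction and -4.9 kcal/mol in the second, 4.5 kcal/mol apart, the lower in the second reaction; all other modes together give -1.4 in the first and +1.3 kcal/mol in the second. Between the amino shift and the hydrogen shift, the zero-point step is the lower where a hydrogen is among the atoms whose bonds form or break, as in 79 of 100 pairs of this kind. The modes above 2,500 cm-1 are the stretches of the bonds to hydrogen; in the second reaction the one such bond that breaks has no stretch of that kind at the saddle point: it has become the motion over the barrier, which carries no zero-point energy: so the second reaction's barrier with zero-point energy falls.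
B: Place the amino group's move among its relatives.
A: Taking the amino group's move from carbon to carbon, the first reaction's zero-point step, -1.8 kcal/mol, lies between the first and the last tenth of the 665 reactions from one molecule with no hydrogen among the atoms whose bonds form or break, whose changing bonds close a ring of three: median -1.8, first and last tenth -2.6 and -1.0 kcal/mol. Turning to the hydrogen's move, among the 624 reactions from one molecule, where a hydrogen goes from carbon to nitrogen, the zero-point step has a median of -3.9 and its first and last tenth at -4.9 and -3.1 kcal/mol: the second reaction's, -3.6 kcal/mol, lies between these two tenths.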